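`C[C:7]1=[C:8](C(F)F)[CH2:6][CH:4]=[CH:1][CH2:10]1`

H6-H10 forms, and H6-C6 and C10-H10 break, in this reaction: `C[C:7]1=[C:8](C(F)F)[CH2:6][CH:4]=[CH:1][CH2:10]1>>C[c:7]1[c:8](C(F)F)[cH:6][cH:4][cH:1][cH:10]1.[H][H]`. The step drawn here, read from left to right, is a loss of dihydrogen from a cyclohexa-1,4-diene to an arene. The reactant is a six-membered carbon ring whose drawn double bonds are C8-C7 and C1-C4. C7 bears a methyl group and C8 a difluoromethyl group. C6 and C10 are the two ring methylene carbons: H6 is one of the pair of hydrogens on C6, and H10 is one of the pair on C10. C6 is bonded to C8 and C4, and C10 to C7 and C1, with two ring atoms between the methylene carbons on either side. The second product is dihydrogen. C6 and C10 each keep one hydrogen in the arene. C6-C8, C6-C4, C7-C10 and C10-C1 are drawn single in the diene and gain double-bond character in the arene. C8-C7 and C1-C4 are drawn as ring bonds of the arene. Every structure stays as optimised in the gas phase; a solvent model changes the energy alone; barriers are heights above the reactant at its lowest located minimum; barriers are told in electronic energy, at B3LYP-D3(BJ)/def2-SVP. This step's barrier stands at 47.3 kcal/mol in the gas phase and at 47.1 kcal/mol in a conductor-like polarizable continuum model of toluene, a shift of -0.2 kcal/mol with the change of medium. In the class as counted, 117 steps, the same change of medium shifts the barrier by -0.2 kcal/mol in the median, and by -0.3 kcal/mol to -0.1 kcal/mol in eight of ten; this step belongs to those counted and lies within that span. Turning to a further step of this class, to get the barrier in the conductor-like model of toluene, take 0.2 kcal/mol off the one in the gas phase, the margin being 0.1 kcal/mol, the farthest that the span runs from its median; the margin is on the shift alone, not on how true the continuum model is. Put to this step, the rule gives 47.3 kcal/mol less 0.2 kcal/mol, or 47.1 kcal/mol: to the tenth the barrier computed in the conductor-like model of toluene; the barrier in the gas phase, left as it is, lies 0.2 kcal/mol from the value computed in the conductor-like model of toluene.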